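`CO[C:1]1=[CH:9][CH:8]=[CH:2]C1.C[CH:3]=[O:7]`

Student: How high is the barrier for this cycloaddition, and what does the number depend on?

Start with the bonds. Two new bonds are needed: C2-C3 forms and C1-O7 forms. They join the diene `COC1=CC=CC1` to the aldehyde `CC=O`, and the whole change reads `CO[C:1]1=[CH:9][CH:8]=[CH:2]C1.C[CH:3]=[O:7]>>CO[C@@:1]12C[C@@H:2]([CH:8]=[CH:9]1)[C@H:3](C)[O:7]2`. C1 is the ring carbon that carries the methoxy group, and C2 is the other end of the four-carbon chain C1, C9, C8, C2. In the aldehyde, C3 bears the methyl group and O7 is the carbonyl oxygen. Now the bonds that were already there. C9-C1 drops to a single bond, and C2-C8 drops to a single bond as well. Between them, C8-C9 rises to a double bond. In the aldehyde, C3-O7 drops to a single bond. The product `CO[C@:1]12[CH:9]=[CH:8][C@H:2](C1)[C@H:3](C)[O:7]2` is bicyclic, with O7 and C3 as a bridge between C1 and C2.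

At the saddle point the reacting atoms C1, C9, C8, C2, C3 and O7 form a ring of six atoms, and the approach is exo.

That is what the structures tell us. What they leave open is the energy. How high does the saddle point lie above the two molecules? What does the product side give? And what happens to these numbers when the same optimised structures are evaluated again at another level?

A word on conventions before any number: what follows is electronic energy at B3LYP-D3(BJ)/def2-SVP in the gas phase wherever nothing else is named, with each barrier counted from the separated molecules. The saddle point and the minima were optimised there; the other levels are single points on those structures.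

For the geometry's own level, the calculation finds a barrier of 13.4 kcal/mol in electronic energy above the separated molecules at B3LYP-D3(BJ)/def2-SVP in the gas phase. The product side comes with a reaction energy in electronic energy between the separate, relaxed molecules of the two sides at B3LYP-D3(BJ)/def2-SVP in the gas phase that comes to -9.8 kcal/mol.

Keep the functional and change the basis set. The result is a barrier of 16.7 kcal/mol in electronic energy above the separated molecules at B3LYP-D3(BJ)/def2-TZVP//B3LYP-D3(BJ)/def2-SVP in the gas phase. As for the shift, in electronic energy in the gas phase, the change from B3LYP-D3(BJ)/def2-SVP to B3LYP-D3(BJ)/def2-TZVP//B3LYP-D3(BJ)/def2-SVP raises the barrier, counted from the separated molecules, by 3.3 kcal/mol. Here the computed balance is a reaction energy in electronic energy between the separate, relaxed molecules of the two sides at B3LYP-D3(BJ)/def2-TZVP//B3LYP-D3(BJ)/def2-SVP in the gas phase that comes to -3.7 kcal/mol.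

Next, another level with the same basis set as the last. It yields a barrier of 17.6 kcal/mol in electronic energy above the separated molecules at M06-2X/def2-TZVP//B3LYP-D3(BJ)/def2-SVP in the gas phase. Against the starting level, in electronic energy in the gas phase, the change from B3LYP-D3(BJ)/def2-SVP to M06-2X/def2-TZVP//B3LYP-D3(BJ)/def2-SVP raises the barrier, counted from the separated molecules, by 4.2 kcal/mol. With it goes a reaction energy in electronic energy between the separate, relaxed molecules of the two sides at M06-2X/def2-TZVP//B3LYP-D3(BJ)/def2-SVP in the gas phase that comes to -11.7 kcal/mol.

The remaining level has the basis set of the geometry again. The single points there return a barrier of 10.6 kcal/mol in electronic energy above the separated molecules at PBE0-D3(BJ)/def2-SVP//B3LYP-D3(BJ)/def2-SVP in the gas phase. For the two sides the same single points lead to a reaction energy in electronic energy between the separate, relaxed molecules of the two sides at PBE0-D3(BJ)/def2-SVP//B3LYP-D3(BJ)/def2-SVP in the gas phase that comes to -18.0 kcal/mol. And for the shift, in electronic energy in the gas phase, the change from B3LYP-D3(BJ)/def2-SVP to PBE0-D3(BJ)/def2-SVP//B3LYP-D3(BJ)/def2-SVP lowers the barrier, counted from the separated molecules, by 2.8 kcal/mol.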